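What bonds change in the step `[CH3:5][OH:6].Fc1cc(F)cc([N:1]=[CH2:7])c1>>[CH2:5]=[O:6].Fc1cc(F)cc([NH:1][CH3:7])c1`, and what barrier does the calculation give for it?

H5-C7 and H6-N1 have to be made, and H5-C5 and O6-H6 have to be broken. The step drawn here, read from left to right, is an uncatalysed transfer of two hydrogens from an alcohol to an imine.

The alcohol `[CH3:5][OH:6]` is methanol. C5 carries H5 and two further hydrogens, and its remaining bond runs to O6, which bears H6. The alcohol therefore gives up one hydrogen from carbon and one from oxygen, and these two atoms are neighbours. The imine `[CH2:7]=[N:1]c1cc(F)cc(F)c1` has a double bond between C7 and N1. C7 is a methylene end: besides N1 it bears two hydrogens and nothing else. N1 bears no hydrogen, and its remaining bond goes to a benzene ring of six carbons. That ring carries two fluorines, each meta to the carbon attached to N1, and neither fluorine is bonded to a reacting atom.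

H5 passes from C5 to C7, carbon to carbon, and H6 passes from O6 to N1, oxygen to nitrogen. C5-O6 rises to a double bond, and C7-N1 drops to a single bond. The products are formaldehyde `[CH2:5]=[O:6]`, in which C5 bears its two remaining hydrogens, and the secondary amine `[CH3:7][NH:1]c1cc(F)cc(F)c1`, in which C7 is now a methyl group and N1 bears the former H6 beside its ring.

Both barriers are electronic energies in the gas phase, counted from the separated molecules, on geometries from B3LYP-D3(BJ)/def2-SVP. From M06-2X/def2-TZVP to ωB97M-V/def2-TZVP this step's barrier goes from 28.5 kcal/mol to 28.8 kcal/mol: by +0.3 kcal/mol. For that change the class's median is -0.2 kcal/mol over 31 steps computed alike; eight of ten lie between -0.7 kcal/mol and +0.4 kcal/mol; this step lies inside that span. Between M06-2X/def2-TZVP and ωB97M-V/def2-TZVP the class's median move is small, -0.2 kcal/mol: on a next step of this class computed alike it is the allowance that counts: 0.6 kcal/mol around the barrier at M06-2X/def2-TZVP with the median added, as in eight of ten or more of these steps. For this step too the sum came within the allowance: 28.3 kcal/mol, 0.5 kcal/mol from its barrier at ωB97M-V/def2-TZVP.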